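Read off the drawing `C[c:7]1[n:11][cH:3][cH:2][n:10][n:4]1.C[Se][CH:8]=[CH2:5]>>C[Se][C@@H:8]1[C@H:2]2[CH:3]=[N:11][C@:7](C)([N:4]=[N:10]2)[CH2:5]1`, a methyl group sits on C7 of the azine, and the ring neighbours of C7 are N4 and N11. C2, the other ring carbon that takes up a new bond, bears a hydrogen, and its ring neighbours are N10 and C3. C3 bears a hydrogen and no further group. In the alkene, C8 bears a hydrogen and a selenium atom, and that selenium carries a methyl group; C5 is a methylene end with two hydrogens. As drawn, from left to right, this step is a Diels-Alder reaction of an azine with an alkene.

The azine `C[c:7]1[n:11][cH:3][cH:2][n:10][n:4]1` is a six-membered ring of three nitrogen and three carbon atoms, with N4 and N10 bonded to each other and N11 standing between C7 and C3. Two atoms lie between C7 and C2 on either way round this ring: N4 and N10 on one, N11 and C3 on the other. The alkene `[CH2:5]=[CH:8][Se]C` holds one carbon-carbon double bond, C5-C8, with selenium on one end of it.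

Two bonds form in this step, C7-C5 and C2-C8. The pairing as drawn joins the methylene end C5 to the methyl-bearing C7, and the selenium-bearing C8 to the hydrogen-bearing C2. No bond breaks as drawn, and every atom of both molecules stays in the product `C[Se][C@H:8]1[CH2:5][C@:7]2(C)[N:11]=[CH:3][C@H:2]1[N:10]=[N:4]2`. The remaining changes are changes of bond order. C5-C8 drops to a single bond. In the former azine ring, C7-N4, N10-C2, C7-N11 and C3-C2 each drop to a single bond, whereas N4-N10 and N11-C3 each rise to a double bond.

The product is bicyclic. C2 and C7 are its bridgehead atoms, and three bridges of two atoms each link them: N10 and N4 joined by a double bond, C3 and N11 joined by a double bond, and C8 and C5 joined by a single bond. The methyl group stays on C7, the hydrogen stays on C2, and the selenium group stays on C8, which stands in a bridge next to the bridgehead C2. The product as drawn has a defined configuration at C2, C7 and C8.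

At B3LYP-D3(BJ)/def2-SVP in the gas phase: electronic energies, counted from the complex of the two partners; a bond's progress is the share made of its change in Wiberg bond order between the path's two ends. The step has a barrier of 25.5 kcal/mol and a reaction energy of -5.6 kcal/mol. At the saddle point C7-C5 measures 2.04 Å (bond order 0.46) and C2-C8 measures 2.20 Å (bond order 0.36). The 210 steps of its class, computed alike, have a median of 42% for how far the two forming bonds have come at the saddle point, and eight of ten lie between 39% and 44%; here it is 44% on the mean: this step lies at the upper edge of that span, within a point of its end. Of these steps the half with a reaction energy of -7.0 kcal/mol or under has its saddle points at a median of 41%, the other half at 43%: in this class the bonds have come less far at the saddle points of the more downhill steps; this step is of the less downhill half. From class to class: of the 87 classes computed alike, the third whose median reaction energies are the most downhill (-107.9 kcal/mol to -31.5 kcal/mol) has its classes' saddle points at a median of 27%, the middle third 39%, the third at the uphill end (-9.5 kcal/mol to +39.7 kcal/mol) 51%; this step's class, at -7.0 kcal/mol, is of the last third; for related steps textbooks know this direction, the more downhill the earlier the saddle point, as the Hammond postulate. In this step's class the bonds have come within 3 points of the class's median in eight of ten or more of the steps: so much to allow for on a next step of the class; less far the more downhill that next step is. B3LYP-D3(BJ)/def2-SVP puts this step's reaction energy too high: on the same geometries ωB97M-V/def2-TZVP gives -11.7 kcal/mol. At ωB97M-V/def2-TZVP the median reaction energy for this step's class would be about -13 kcal/mol in place of -7.0 kcal/mol.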